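`C/[C:2](N)=[C:3](/N)[CH2:5][OH:9]`

I start with the groups as drawn. C2 carries a methyl group and an amino group. C3 carries an amino group and is joined to C5. C5 is a methylene carbon with the hydroxyl oxygen O9 on it. C2 and C3 share a double bond. Now the reaction as drawn: `C/[C:2](N)=[C:3](/N)[CH2:5][OH:9]>>C[C@:2](N)([OH:9])[C:3](N)=[CH2:5]`.

I read the change off that. C2-O9 forms. C5-O9 breaks. C3-C2 drops to a single bond. C5-C3 rises to a double bond. So O9 moves from C5 to C2, across C3. In the product, C2 carries the methyl group, an amino group, O9 and C3. C3 keeps its amino group. The reacting atoms are C2, C3, C5 and O9, and at the transition state they form a ring of four atoms.

What should happen? From these structures one would expect a single concerted shift of O9. The forecaster pictured one transition state and no intermediate. The forecaster reasoned that the two amino groups would stabilise positive character on C2 and C3 as C5-O9 stretches, but it was mistaken about C3: an allyl cation carries its charge on its ends, here C2 and C5, so only the amino group on C2 can delocalise that charge. It reasoned that the oxygen should therefore leave C5 with comparative ease. It expected C5-O9 to lengthen before C2-O9 had shortened much. The oxygen should then swing toward C2. The forecaster argued that a concerted shift of oxygen would be intrinsically costly. From its partly mistaken premise about the charge, it expected the push of the two amino groups to lower that cost. The forecaster concluded that the barrier would stand above typical pericyclic values but below those of an unsubstituted system. It concluded that the transition state would be central.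

Now I follow the path from the reactant end. I need my terms fixed. What follows is electronic energy at B3LYP-D3(BJ)/def2-SVP in the gas phase wherever nothing else is named, with each barrier counted from the minimum at the reactant end of the path. The charges are IAO charges and the bond orders are of Wiberg's kind, in the IAO basis.

I look at O9 and its two carbons. At 25% of the stretch of the path in which the bonds change the electronic energy at B3LYP-D3(BJ)/def2-SVP in the gas phase is 51.1 kcal/mol above the minimum at the reactant end of the path, with C2-O9 at 2.53 Å (bond order 0.12), C5-O9 at 2.07 Å (0.53).

Where does the transition state lie? The transition state comes at 41% of the stretch of the path in which the bonds change. The blind forecast that the transition state would be central holds: the two forming and breaking bonds have made 46% of their change in bond order at the transition state, on average: by that measure (under 40% early, over 60% late) it is central; where it lies on the way, in per cent of the stretch, is another measure.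

Now the barrier. The calculation gives a barrier of 57.1 kcal/mol in electronic energy above the minimum at the reactant end of the path at ωB97M-V/def2-TZVP//B3LYP-D3(BJ)/def2-SVP in the gas phase. Beside it stands a barrier of 58.0 kcal/mol in electronic energy above the minimum at the reactant end of the path at B3LYP-D3(BJ)/def2-SVP in the gas phase. The blind forecast of 38.0 kcal/mol for the barrier in electronic energy above the minimum at the reactant end of the path at B3LYP-D3(BJ)/def2-SVP in the gas phase came out 20.0 kcal/mol too low.

Do C5-O9 and C2-O9 change together or one after the other? The blind forecast that C5-O9 would change before C2-O9 along the path holds: along the path C5-O9 changes before C2-O9. In the calculation, C5-O9 is half changed at 28% of the stretch of the path in which the bonds change, and C2-O9 is half changed at 66% of that stretch.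

How many stages does the path have? The blind forecast that the path would run in one stage holds: the path runs in one stage.

I go back to O9, with C2 on one side and C5 on the other. At 76% of the stretch of the path in which the bonds change the electronic energy at B3LYP-D3(BJ)/def2-SVP in the gas phase is 36.3 kcal/mol above the minimum at the reactant end of the path, with C2-O9 at 1.92 Å (bond order 0.60), C5-O9 at 2.64 Å (0.07). The point at 76% of that stretch is not the path's end: its energy stands 45.3 kcal/mol above the minimum at the product end of the path. The calculation puts the step at a -9.0 kcal/mol reaction energy in electronic energy between the minima at the two ends of the path at B3LYP-D3(BJ)/def2-SVP in the gas phase.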